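The groups at the reacting atoms can be read off the reaction as drawn: `FC(F)(F)[C:3]#[N+:8][O-:2].CO[C@H](C)[CH:7]=[O:5]>>CO[C@H](C)[C@H:7]1[O:2][N:8]=[C:3](C(F)(F)F)[O:5]1`. The step drawn here, read from left to right, is a 1,3-dipolar cycloaddition of a nitrile oxide to a carbonyl group.

What does the nitrile oxide, `[O-:2][N+:8]#[C:3]C(F)(F)F`, carry at its reacting atoms? Its chain of reacting atoms runs from C3 through N8 to O2. C3 bears a trifluoromethyl group and is joined to N8 by a triple bond. N8 carries a formal positive charge and O2 a formal negative charge, and neither bears any further group.

And the carbonyl partner, `CO[C@H](C)[CH:7]=[O:5]`? It is an aldehyde. C7 bears one hydrogen and is joined to O5 by a double bond. The carbon next to C7 is a stereocentre that carries a methoxy group, a methyl group and a hydrogen. None of the bonds at this centre stands among those that change.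

Which bonds change between these atoms? C3-O5 forms, joining the carbon end of the nitrile oxide to the carbonyl oxygen. O2-C7 forms, joining the oxygen end to the carbonyl carbon. O5-C7 drops to a single bond, and C3-N8 drops to a double bond. At the saddle point the reacting atoms form a ring of five atoms.

What is new in the product, `CO[C@H](C)[C@H:7]1[O:2][N:8]=[C:3](C(F)(F)F)[O:5]1`? Its new ring has five members: C3, O5, C7, O2 and N8. C3 keeps the trifluoromethyl group, and C7 keeps its hydrogen and the side chain with the methoxy group. C7 is now drawn as a stereocentre, and the structure carries no formal charges.

The geometries come from B3LYP-D3(BJ)/def2-SVP; the barriers, electronic energies in the gas phase, count from the separated molecules. -2.6 kcal/mol: by so much this step's barrier moves from M06-2X/def2-TZVP, 17.2 kcal/mol, to ωB97M-V/def2-TZVP, 14.6 kcal/mol. Of its class 53 steps are computed alike: for them that move has a median of -3.3 kcal/mol, and eight of ten lie between -3.7 kcal/mol and -2.6 kcal/mol: this step lies at the upper edge of that span. For a next step of this class computed alike: add the class's median to the barrier at M06-2X/def2-TZVP and allow for 0.7 kcal/mol: in eight of ten or more of these steps the sum lay that near the barrier at ωB97M-V/def2-TZVP. For this step too the sum came within the allowance: 13.9 kcal/mol, 0.7 kcal/mol from its barrier at ωB97M-V/def2-TZVP; with nothing added the two barriers lie 2.6 kcal/mol apart; this step is itself among the 53 steps counted.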